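Two bonds have to be made in `C/[N+:7]([O-:2])=[CH:3]/c1cccc(Cl)c1.C[C:1]#[CH:8]>>C[N:7]1[O:2][CH:8]=[C:1](C)[C@H:3]1c1cccc(Cl)c1`: C3-C1 and O2-C8. Nothing is broken outright: C3-N7 drops to a single bond, and C1-C8 drops to a double bond. Start with what each partner brings. The nitrone `C/[N+:7]([O-:2])=[CH:3]/c1cccc(Cl)c1` carries three of the reacting atoms: C3, with one hydrogen and the chlorophenyl ring, whose chlorine stands meta to C3; N7, with its methyl group and a formal plus charge; and O2, with a formal minus charge. The alkyne `C[C:1]#[CH:8]` brings two carbons: C8 at the terminal end, with its hydrogen, and C1, with the methyl group.

Which end of the alkyne goes to which end of the nitrone? The product `C[N:7]1[O:2][CH:8]=[C:1](C)[C@H:3]1c1cccc(Cl)c1` settles it: C3 is bonded to C1, the carbon with the methyl group, and O2 is bonded to C8, the carbon with the hydrogen. Walk round the product as drawn: N7, O2, C8, C1, C3 and back to N7, so a five-membered ring closes. C1-C8 is the one double bond of that ring, N7 keeps its methyl group, and both formal charges are gone. C3 ends as a stereocentre, drawn as one hand. Both new bonds belong to the same step, and at its saddle point the reacting atoms form a ring of five atoms. What does it cost to get there?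

No structure was relaxed in a solvent: each number there rests on single points at the gas-phase geometries and is set against the gas phase; energies are electronic, at B3LYP-D3(BJ)/def2-SVP, the barrier counted from the complex of the two partners; 0.5 kcal/mol or less counts as about the same. The calculation gives this addition a barrier of 19.9 kcal/mol in the gas phase. In the product, the methyl group on C1 and the chlorophenyl ring on C3 stand on neighbouring ring atoms. In acetonitrile the conductor-like model raises the barrier by 2.4 kcal/mol and SMD raises it by 2.4 kcal/mol. In the product, O2 is bonded to N7 and has C8 as its second neighbour. In toluene the conductor-like model raises the barrier by 1.3 kcal/mol and SMD raises it by 1.3 kcal/mol. Of the two solvents in the conductor-like model, acetonitrile gives the higher barrier, by 1.1 kcal/mol. The charges are IAO charges. The labelled atoms are C3, N7 and O2 of the nitrone and C1 and C8 of the alkyne: C3-C1 and O2-C8 form, C3-N7 drops to a single bond, and C1-C8 drops to a double bond. Signs aside, the labelled atoms bear 0.28 e less charge at the transition state than at the reactant end of the path. Of every 100 steps computed alike whose labelled atoms bear over 0.10 e less charge, signs aside, at the transition state, acetonitrile in the conductor-like model lowers the barrier in 31, leaves it about the same in 36 and raises it in 33: this step is one of the 33 with the higher barrier; in SMD acetonitrile raises this step's barrier.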